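At the reactant end of the path there are two molecules, each with every bond as drawn on the left of this scheme: `C1CC1[C:3](C1CC1)=[S+:6][O-:2].FC(F)(F)[C:5]#[C:1]C(F)(F)F>>FC(F)(F)[C:5]1=[C:1](C(F)(F)F)[O:2][S:6][C:3]1(C1CC1)C1CC1`. The step drawn here, read from left to right, is a 1,3-dipolar cycloaddition of a sulfine (a thiocarbonyl oxide) to an alkyne.

I read a scheme like this one the way I read any other: what is joined to what, and what has to change. The sulfine has C3 carrying two cyclopropyl groups and joined by a double bond to S6, and S6 carries O2. The drawing puts a plus charge on S6 and a minus charge on O2. The alkyne has C5 and C1 joined by a triple bond, and each of those carbons carries a trifluoromethyl group.

The right-hand side is one molecule with a five-membered ring, running C3, S6, O2, C1, C5 and back to C3. The sulfine brings three of those ring atoms and the alkyne brings two. Nothing leaves: every atom on the left turns up again on the right. Two bonds form, C3-C5 and O2-C1. C3-S6 drops to a single bond, and C5-C1 drops to a double bond. C3 ends up with four single bonds, to its two cyclopropyl groups, to S6 and to C5. O2 ends up joined to both S6 and C1, and the drawn charges are gone.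

That leaves several open questions. How high does the path climb? Where along it does the transition state lie? Do the two new bonds change together or one after the other? And how many stages does the path have?

For the numbers that come, the level is B3LYP-D3(BJ)/def2-SVP in the gas phase and the energies are given in electronic energy, unless something else is named; a barrier is counted from the complex of the two partners. For the bonds, by bond order is meant the Wiberg bond order in the IAO basis, by charge the IAO charge.

Start with the position of the highest point. The transition state comes at 39% of the stretch of the path in which the bonds change, and judged by how far the bond changes have come, the transition state is early. Now look at the transition state itself, where the reacting atoms form a ring of five atoms, and at the two new bonds there, C3-C5 and O2-C1. In the calculation, 39% into the stretch of the path in which the bonds change, the electronic energy at B3LYP-D3(BJ)/def2-SVP in the gas phase stands at 15.0 kcal/mol above the complex of the two partners; C3-C5 is 2.67 Å long (bond order 0.16), O2-C1 is 1.83 Å long (0.45).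

For the height of the climb, the calculation has a 15.0 kcal/mol barrier in electronic energy above the complex of the two partners at B3LYP-D3(BJ)/def2-SVP in the gas phase. Right beside it stands a 19.9 kcal/mol barrier in electronic energy above the complex of the two partners at ωB97M-V/def2-TZVP//B3LYP-D3(BJ)/def2-SVP in the gas phase.

Now set the two new bonds against each other. At the transition state, O2-C1 is further along than C3-C5. Over the whole stretch, O2-C1 reaches half of its change at 44% of the stretch of the path in which the bonds change, and C3-C5 reaches half of its change at 60% of that stretch. As for the number of stages, the path has a single stage.

The next place to look is near the close of the stretch, at the same two bonds. 97% into the stretch of the path in which the bonds change, the electronic energy at B3LYP-D3(BJ)/def2-SVP in the gas phase stands at 24.4 kcal/mol below the complex of the two partners; C3-C5 is 1.73 Å long (bond order 0.89), O2-C1 is 1.36 Å long (1.07). The point at 97% of that stretch is not the path's end: its energy stands 29.1 kcal/mol above the minimum at the product end of the path. The calculation gives a -53.5 kcal/mol reaction energy in electronic energy between the minima at the two ends of the path at B3LYP-D3(BJ)/def2-SVP in the gas phase. Oxidised sulfur needs a larger basis than def2-SVP. With the geometries unchanged, a better level, ωB97M-V/def2-TZVP, gives this step a reaction energy of -47.9 kcal/mol.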